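Notes to self on a methyl shift in an enamine. The reactant is `C=C(C)NC(C)C`, with labels `C[C:4](=[CH2:2])[NH:8][CH:1](C)[CH3:3]`. N8 carries one hydrogen and sits between two carbons. On one side is C1, the isopropyl carbon, which bears a hydrogen and two methyl groups; one of these methyl groups is C3. On the other side is C4, which bears a methyl group and a double bond to the terminal methylene C2. The product is `C[CH-:1]/[NH+:8]=[C:4](/C)[CH2:2][CH3:3]`, drawn with a negative formal charge on C1 and a positive one on N8. Reading the two drawings side by side: C1-C3 breaks and C3-C2 forms, so the methyl group moves from one end of the chain C1, N8, C4, C2 to the other end. C4-C2 drops to a single bond, and C4 is drawn with a double bond to N8 in the product.

What would one expect from the structures alone? The forecaster reasoned that the charge-separated product has nothing to steady its charges and should lie high above the neutral enamine. The forecaster argued that a saturated methyl group has no lone pair or pi system to bridge the two carbons while it migrates. It reasoned that an unactivated carbon-carbon single bond is strong and that nothing on C1 weakens it beforehand, so a very high barrier was expected. The forecaster inferred from the high-lying product that the transition state should look like the product and therefore be late. The old bond was expected to change before the new one. The forecaster pictured a single transition state with no intermediate, so the path should run in one stage.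

Now the calculation, with the conventions set down once: the level is B3LYP-D3(BJ)/def2-SVP in the gas phase and the energies are given in electronic energy, unless something else is named; a barrier is counted from the minimum at the reactant end of the path. Also, bond orders are Wiberg bond orders in the IAO basis.

The place to look is the methyl carbon C3 and its distances to the carbon it leaves and the carbon it joins. In the middle of the migration, at 50% of the stretch of the path in which the bonds change the electronic energy at B3LYP-D3(BJ)/def2-SVP in the gas phase is 75.6 kcal/mol above the minimum at the reactant end of the path, with C3-C2 at 2.24 Å (bond order 0.38), C1-C3 at 2.29 Å (0.53). The top of the path is close by, and the climb comes out as a 76.7 kcal/mol barrier in electronic energy above the minimum at the reactant end of the path at B3LYP-D3(BJ)/def2-SVP in the gas phase. A single-point check on the same geometries gives an 83.1 kcal/mol barrier in electronic energy above the minimum at the reactant end of the path at ωB97M-V/def2-TZVP//B3LYP-D3(BJ)/def2-SVP in the gas phase. On the height, the blind forecast of 75.0 kcal/mol for the barrier in electronic energy above the minimum at the reactant end of the path at B3LYP-D3(BJ)/def2-SVP in the gas phase was 1.7 kcal/mol too low, which counts as a hit.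

Where does the top sit among the bond changes? The blind forecast that the transition state would be late does not hold: judged by how far the bond changes have come, the transition state is central. As for the sequence of the two carbon-carbon bonds, the forecast that C1-C3 would change before C3-C2 along the path has the numbers leaning for it: the bond orders in the middle of the migration put C1-C3 ahead, though not by enough on every measure for a firm call. The forecast that the path would run in one stage holds: the path runs in one stage.

What remains is the product end, where the thing to check is how C3 stands to its two partners once the methyl group has arrived: at 99% of the stretch of the path in which the bonds change the electronic energy at B3LYP-D3(BJ)/def2-SVP in the gas phase is 53.2 kcal/mol above the minimum at the reactant end of the path, with C3-C2 at 1.72 Å (bond order 0.94), C1-C3 at 2.58 Å (0.06).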